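`CCC[C@H:8]1[CH2:2][O:6][C:7]1=O`

Two bonds have to break, C8-C7 and C2-O6, and two bonds that stay between the same atoms, C8-C2 and O6-C7, each rise to a double bond, in the step `CCC[C@H:8]1[CH2:2][O:6][C:7]1=O>>CCC[CH:8]=[CH2:2].O=[C:7]=[O:6]`.

The step drawn here, read from left to right, is a loss of carbon dioxide from a beta-lactone ([2+2] cycloreversion to an alkene).

What does the reactant look like? It holds a ring of four atoms. Going round this ring, C8 is joined to C2, C2 to O6, O6 to C7, and C7 back to C8. Every bond of the ring appears among the changes of the step.

What does each ring atom carry beyond the ring? C7 is a carbonyl carbon: it bears an oxygen by a double bond, and this oxygen has no label and stays on C7 in the product. O6 is the ring oxygen of the ester group and carries no further substituent. C2 is a methylene carbon with two hydrogens. C8 carries one hydrogen and an unbranched propyl chain, and it is the one stereocentre of the molecule, drawn with a defined configuration. The chain stands outside the list of changing bonds. Reactant and products all carry no formal charge.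

How does the ring come apart? Breaking C8-C7 and C2-O6 cuts it into two fragments, one holding C8 and C2, the other holding O6 and C7.

What is new in the products? In the pentene `[CH2:2]=[CH:8]CCC`, a carbon-carbon double bond joins C8 to C2: C2 is now a methylene end, and C8 bears one hydrogen and the propyl chain, with its stereocentre gone. In `O=[C:7]=[O:6]`, C7 now bears O6 and the unlabelled oxygen, each by a double bond, and those two oxygens are its only neighbours.

Gas phase, electronic energies, barriers from the reactant at its lowest located minimum; the geometries come from B3LYP-D3(BJ)/def2-SVP.

This step's barrier is 41.8 kcal/mol at B3LYP/def2-SVP and 40.7 kcal/mol at B3LYP-D3(BJ)/def2-SVP: it moves by -1.1 kcal/mol. Among the 167 steps of its class computed alike the median move is -0.8 kcal/mol; between -1.3 kcal/mol and -0.5 kcal/mol lie eight of ten: this step lies inside that span. In eight of ten or more of these steps the class's median, added to the barrier at B3LYP/def2-SVP, gave the barrier at B3LYP-D3(BJ)/def2-SVP to within 0.5 kcal/mol: on a next step of the class computed alike allow for that much. This step's own sum, 41.0 kcal/mol, misses its barrier at B3LYP-D3(BJ)/def2-SVP by 0.3 kcal/mol: within the allowance; taken as it is, the barrier at B3LYP/def2-SVP misses that at B3LYP-D3(BJ)/def2-SVP by 1.1 kcal/mol; this step is one of the 167 steps counted.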